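The drawn structures come first: `[C@H]1(CO)O[C@H]([C@@H]([C@@H]1O)[OH:6])c1cncc(C(=O)N)c1.c1cc(N(C)C)cc[n+:9]1[C:3](C)=O.CC([O-:7])=O>>O=C(c1cncc([C@H]2[C@H]([O:6][C:3](C)=O)[C@@H]([C@H](O2)CO)O)c1)N.[OH:7]C(=O)C.[n:9]1ccc(cc1)N(C)C`.

On the left stands the substrate, a pyridine ring that bears an amide group and a five-membered ring with one ring oxygen, hydroxyl groups and a hydroxymethyl group. O6 is a hydroxyl oxygen on the ring carbon next to the one that bears the pyridine ring, and H6 sits on O6. In the acetyl dimethylaminopyridinium, the acetyl carbon C3 is bonded to the ring nitrogen N9, which carries the formal positive charge. The acetate carries the formal negative charge on O7. On the right, C3 is bonded to O6, the former H6 sits on O7 of acetic acid, and the dimethylaminopyridine is neutral. The O6-C3 and H6-O7 bonds form, and the C3-N9 and O6-H6 bonds break.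

As drawn, the step is an acyl transfer from an acyl pyridinium ion to an alcohol, with a carboxylate taking the proton.

How high should the barrier be? The forecaster had the structures, the changing bonds, the method and the questions, but no number. The forecaster reasoned that strong electrostatic attraction in a tight ion pair would stabilise the reactants, so the barrier could not be negligible. It also reasoned that the step would neutralise charge and send the proton to a strong base in the gas phase, and that this should help the reaction along.

What should the transition state look like? The forecaster reasoned that a strong base and a highly electrophilic acyl carbon should make O6-C3 well advanced but longer than a normal single bond. It also reasoned that the proton should be in flight and that O6-H6 should be clearly stretched by the pull of the acetate.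

What does the calculation give for the energy? The measure is gas-phase electronic energy, from the reactant-side minimum; in that minimum the molecules form one complex. Both energies and geometries rest on a neural network potential, OrbMol v2. The potential aims to copy ωB97M-V with def2-TZVPD. A small network taught on like steps at the potential's target DFT level adjusted the electronic energies and left the geometries unchanged. The step has a barrier of 10.4 kcal/mol. The blind guess of 12.0 kcal/mol for the barrier turned out 1.6 kcal/mol too high. The barrier counts from one arrangement and conformer of the partners, and a lower one may exist.

And the balance of the step as a whole? The calculation places an energy of reaction of -9.5 kcal/mol from start to end of the path, with the products together as one complex.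

The bonds come next. The bond orders are of Wiberg's kind, by GFN2-xTB. How long is O6-C3 at the saddle? The product has O6-C3 measuring 1.36 Å at the end of the path. The saddle point shows an O6-C3 bond order of 0.29 at the saddle point and O6-C3 at 2.02 Å in the transition structure. The guess of 1.75 Å for O6-C3 turned out 0.27 Å too short.

What of the bond to the ring nitrogen? The reactant has C3-N9 of length 1.47 Å at the start of the path. The optimised saddle point shows a C3-N9 bond order of 0.84 at the saddle and C3-N9 at 1.52 Å at the transition state.

Where does H6 stand with respect to O7? The product has H6-O7 measuring 1.01 Å at the product end. The computed transition state has an H6-O7 bond order of 0.63 in the transition structure and H6-O7 at 1.08 Å in the transition structure.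

That leaves the hydroxyl bond itself. The reactant has O6-H6 at 1.00 Å at the reactant end of the path. The transition state carries an O6-H6 bond order of 0.21 in the transition structure and O6-H6 at 1.41 Å at the transition state. The forecast of 1.20 Å for O6-H6 proved 0.21 Å too short. Electronic energies hold no zero-point energy, while a hydrogen moves in this step. Not drawn is a hydrogen bond at the end, from the former H6 to N9. Not drawn is a hydrogen bond at the start, from a hydrogen on nitrogen of the substrate that stays on its atom to O7. At the end of this path the pyridine has left the carbon; a shallow tetrahedral adduct on the way is not ruled out at the reference level.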